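Where, between the two starting molecules and the product, does the saddle point of this step lie? Let us put the reaction on the board and read it slowly: `C[C:2](C)=[O+:5][O-:1].FC(F)(F)c1cccc(C[SH:4])c1>>C[C:2](C)([O:5][OH:1])[S:4]Cc1cccc(C(F)(F)F)c1`. As drawn, from left to right, this step is an addition of the S-H bond of a single thiol molecule across a carbonyl oxide, computed in the gas phase. Of the two molecules, partner A is `C[C:2](C)=[O+:5][O-:1]`, which bears O1, C2 and O5, and partner B is `FC(F)(F)c1cccc(C[SH:4])c1`, which bears S4 and H4.

We begin with the atoms that matter. In partner A, C2 carries two methyl groups and a double bond to O5, and O5 carries the terminal O1, with a formal positive charge on O5 and a formal negative charge on O1. In partner B, S4 holds H4 on one side and, on the other, a methylene group joined to a six-membered carbon ring that bears the trifluoromethyl group. Now compare the two sides of the arrow. C2-S4 forms, O1-H4 forms, and S4-H4 breaks. C2-O5 drops to a single bond. H4 therefore has to travel from sulfur to the terminal oxygen while sulfur attaches to the carbon that carries the two methyl groups.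

That leaves us several open questions. How long are these bonds at the saddle point? Do the two bonds at H4 keep pace with each other? Which way does charge run?

Let us start with the geometry. The optimised saddle point has lengths of 2.79 Å for C2-S4 and 1.36 Å for O1-H4 and 1.55 Å for S4-H4 at the transition state. For scale, we write beside these an S4-H4 distance of 1.37 Å at the reactant end of the path, then a C2-S4 distance of 1.88 Å at the product end of the path and an O1-H4 distance of 0.98 Å.

Next we need one convention: the charges are IAO charges and the bond orders are of Wiberg's kind, in the IAO basis, at B3LYP-D3(BJ)/def2-SVP. How far has each bond come? C2-S4 stands at 22% of its change in bond order at the transition state; O1-H4 stands at 35% of its change in bond order; S4-H4 stands at 33% of its change in bond order. Looking at H4 alone, at the transition state, O1-H4 and S4-H4 are about equally far along, and along the path O1-H4 and S4-H4 change together. The path has a single stage. Back to our opening question: on average the three forming and breaking bonds stand at 30% of their change in bond order at the transition state, and the transition state is early.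

As for the direction of charge, partner A has given up 0.09 e of charge at the transition state, and partner B has taken up 0.09 e of charge at the transition state.

Now we turn to energies. Energies are given in electronic energy at ωB97M-V/def2-TZVP//B3LYP-D3(BJ)/def2-SVP in the gas phase and a barrier is counted from the separated molecules, unless something else is named. What does it cost to bend each molecule into its saddle-point shape? Here the electronic distortion energy of partner A at B3LYP-D3(BJ)/def2-SVP in the gas phase, 9.0 kcal/mol, and that of partner B, 9.1 kcal/mol, are about the same. Against this cost we set an electronic interaction energy of -29.9 kcal/mol between the two distorted partners at the transition state at B3LYP-D3(BJ)/def2-SVP in the gas phase.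

How high is the step? The calculation gives a -5.9 kcal/mol barrier at ωB97M-V/def2-TZVP//B3LYP-D3(BJ)/def2-SVP in the gas phase, in electronic energy, above the separated molecules. Beside it we write a 6.1 kcal/mol barrier at ωB97M-V/def2-TZVP//B3LYP-D3(BJ)/def2-SVP in the gas phase, in electronic energy, above the complex of the two partners. The minus sign means that the saddle point lies below the separated molecules, which first bind to a complex 12.0 kcal/mol below them. And where does the step end? The board closes with a reaction energy of -43.7 kcal/mol at ωB97M-V/def2-TZVP//B3LYP-D3(BJ)/def2-SVP in the gas phase, in electronic energy, between the separate, relaxed molecules of the two sides.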